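`CC(=O)c1ccc([C:6]#[N+:5][CH-:1]/[CH:9]=[N:3]/C)cc1`

What has to be made and broken among C6, N5, C1, C9 and N3 in `CC(=O)c1ccc([C:6]#[N+:5][CH-:1]/[CH:9]=[N:3]/C)cc1>>CC(=O)c1ccc(-[c:6]2[n:3](C)[cH:9][cH:1][n:5]2)cc1`?

The step drawn here, read from left to right, is a ring closure of a C-imidoyl nitrile ylide to an imidazole.

Which atoms become newly bonded? C6 and N3 do: C6-N3 is the one new bond. Breaking is a shorter matter, for no bond between the labelled atoms breaks outright. All the other changes are changes of order between atoms that are already joined.

What does the reactant look like? Its labelled atoms form an open chain of five, in the sequence C6, N5, C1, C9, N3. C6 is joined to N5 by a triple bond, and N5 carries a formal positive charge. N5 is singly bonded to C1, which bears one hydrogen and a formal negative charge. C1 is singly bonded to C9, which bears one hydrogen and is doubly bonded to N3.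

What sits on the two atoms of the new bond? C6 carries a benzene ring, with an acetyl group at the position para to C6. N3 carries a methyl group.

What does the product look like? Drawn with localised bonds, C6-N5 drops to a double bond, C1-C9 rises to a double bond, and C9-N3 drops to a single bond. Both formal charges are gone from the drawing. The product holds a five-membered ring. N3 in it is bonded to three carbons: C6, C9 and the methyl carbon.

No structure was relaxed in a solvent model: each such model acts on the gas-phase geometries as they are; as its zero a barrier has the reactant at its lowest located minimum; barriers are told in electronic energy, at B3LYP-D3(BJ)/def2-SVP.

This step's barrier is 1.4 kcal/mol in the gas phase and 2.4 kcal/mol in a conductor-like polarizable continuum model of acetonitrile; that makes a shift of +1.0 kcal/mol.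

Among the steps counted for the class, 77 in all, the median of the shifts is +0.9 kcal/mol, and +0.5 kcal/mol to +1.3 kcal/mol is the span of eight in ten; this step, itself counted, lies within that span.

Where a further step of this class comes in, the barrier in the gas phase plus 0.9 kcal/mol serves as the estimate of the one in the conductor-like model of acetonitrile; that estimate has a margin of 0.4 kcal/mol, the span's greatest distance from the median; that margin is on the change of medium alone.

This step's barrier by the rule is 1.4 kcal/mol plus 0.9 kcal/mol, which is 2.3 kcal/mol; the barrier computed in the conductor-like model of acetonitrile is 2.4 kcal/mol; the gap, 0.1 kcal/mol, lies inside the margin; the barrier in the gas phase, left as it is, lies 1.0 kcal/mol from the value computed in the conductor-like model of acetonitrile.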